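Student: In the allyl transfer from `C=CCB1OCCO1` to `O=CC(F)(F)F`, where on the path does the transition state lie, and in what sequence do the bonds change?

Tutor: Begin with what the drawings show. Here is the whole reaction with labels on the reacting atoms: `C1CO[B:7]([CH2:6][CH:8]=[CH2:4])O1.FC(F)(F)[CH:5]=[O:2]>>FC(F)(F)[C@H:5]([CH2:4][CH:8]=[CH2:6])[O:2][B:7]1OCCO1`. Boron B7 sits in a five-membered ring between two oxygen atoms, and its third bond goes to the methylene carbon C6. C6 is joined to C8, and C8 carries a double bond to the terminal carbon C4. In the aldehyde, the carbonyl carbon C5 bears a trifluoromethyl group and one hydrogen, and it is doubly bonded to O2. Comparing the two sides of the arrow gives the list of changes. C4-C5 forms. B7-O2 forms. C6-B7 breaks. C8-C6 rises to a double bond, C4-C8 drops to a single bond, and O2-C5 drops to a single bond. At the transition state the reacting atoms form a ring of six atoms with a chair shape.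

Somebody who saw only these structures made a forecast, and its reasoning is worth hearing. The forecaster reasoned that the trifluoromethyl group would make C5 strongly electrophilic. It reasoned that the ring oxygens on boron would damp its acidity only a little. The forecaster judged the reaction to be strongly exothermic, since a carbon-carbon bond and a strong boron-oxygen bond would replace a carbon-boron bond and a carbonyl pi bond. From a reactive aldehyde and a large release of energy it expected a low barrier and an early transition state. On the sequence, the forecaster pictured C4-C5 developing as the chair closes, and it expected C6-B7 to loosen only afterwards. It expected no intermediate, and it thought everything would pass through a single transition state.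

Now we walk along the computed path. Two conventions are needed: barriers are counted from the complex of the two partners; unless something else is named they are given in electronic energy, in the gas phase, at B3LYP-D3(BJ)/def2-SVP, and bond orders are Wiberg bond orders in the IAO basis.

Look at the three bonds that form or break at a point on the reactant side of the summit: 25% into the stretch of the path in which the bonds change, the electronic energy at B3LYP-D3(BJ)/def2-SVP in the gas phase stands at 7.2 kcal/mol above the complex of the two partners; C4-C5 is 2.59 Å long (bond order 0.13), B7-O2 is 1.87 Å long (0.35), C6-B7 is 1.62 Å long (0.86).

How high is the summit itself? The calculation finds a barrier of 8.0 kcal/mol in electronic energy above the complex of the two partners at B3LYP-D3(BJ)/def2-SVP in the gas phase. A second level on the same geometries yields a barrier of 10.4 kcal/mol in electronic energy above the complex of the two partners at ωB97M-V/def2-TZVP//B3LYP-D3(BJ)/def2-SVP in the gas phase. For the height, the blind forecast of 10.0 kcal/mol for the barrier in electronic energy above the complex of the two partners at B3LYP-D3(BJ)/def2-SVP in the gas phase was 2.0 kcal/mol too high, which counts as a hit.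

Where does that summit stand? The transition state lies at 35% of the stretch of the path in which the bonds change. The blind forecast that the transition state would be early holds: judged by how far the bond changes have come, the transition state is early.

Next, look at boron, which has to exchange its carbon partner for an oxygen partner. For these two bonds, along the path C6-B7 lags behind B7-O2. As to the carbon-carbon bond against the carbon-boron bond, the blind forecast that C4-C5 would change before C6-B7 along the path stays open: the calculation does not settle it.

Then go to the product end and read the same three bonds again: 99% into the stretch of the path in which the bonds change, the electronic energy at B3LYP-D3(BJ)/def2-SVP in the gas phase stands at 28.6 kcal/mol below the complex of the two partners; C4-C5 is 1.55 Å long (bond order 0.95), B7-O2 is 1.37 Å long (1.06), C6-B7 is 2.44 Å long (0.10).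

Concerning the form of the path as a whole, the blind forecast that the path would run in one stage holds: the path has a single stage.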